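In `CC(C)(C)[C:2](=[CH2:6])[N-:3][N+:7]#[C:9]C>>CC(C)(C)[C:2]1=[N:3][N:7]=[C:9](C)[CH2:6]1` the one bond to be made is C9-C6, and the triple bond C9-N7 and the double bond C2-C6 each have to give up one of their bonds. The step drawn here, read from left to right, is a 1,5-electrocyclisation of an N-vinyl nitrile imine.

The reactant `[CH2:6]=[C:2]([N-:3][N+:7]#[C:9]C)C(C)(C)C` is an open chain of five reacting atoms: C6, C2, N3, N7 and C9. At one end stands C6, a methylene end with two hydrogens, joined to C2 by a double bond. C2 carries the tert-butyl group and is joined to N3 by a single bond. N3 bears no hydrogen and is drawn with a negative charge. N7, its neighbour, is drawn with a positive charge, so the two formal charges sit side by side on the two nitrogen atoms and the molecule as a whole is neutral. N7 is joined to C9 by a triple bond, and C9, the other end of the chain, carries a methyl group. The two chain ends, C6 and C9, are the pair that has to join.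

C9-C6 forms and closes the chain. C9-N7 drops from a triple to a double bond, C2-C6 drops to a single bond, and N3-C2 rises to a double bond. N3-N7 is drawn as a single bond on both sides of the arrow. No hydrogen changes place. New in the product `C[C:9]1=[N:7][N:3]=[C:2](C(C)(C)C)[CH2:6]1` is a five-membered ring of three carbon and two nitrogen atoms, free of formal charges, in which C6 bears its two hydrogens, C2 the tert-butyl group and C9 the methyl group.

Counted from the reactant at its lowest located minimum: electronic energies, gas phase, geometries from B3LYP-D3(BJ)/def2-SVP throughout. 19.1 kcal/mol at B3LYP/def2-SVP, 17.9 kcal/mol at B3LYP-D3(BJ)/def2-SVP: this step's barrier moves by -1.2 kcal/mol between the two. Eight of ten of the 52 steps of its class computed alike show a move between -2.0 kcal/mol and -1.2 kcal/mol, with a median of -1.8 kcal/mol: this step lies at the upper edge of that span. In eight of ten or more of these steps the class's median, added to the barrier at B3LYP/def2-SVP, gave the barrier at B3LYP-D3(BJ)/def2-SVP to within 0.6 kcal/mol: on a next step of the class computed alike allow for that much. For this step too the sum came within the allowance: 17.3 kcal/mol, 0.6 kcal/mol from its barrier at B3LYP-D3(BJ)/def2-SVP; with nothing added the two barriers lie 1.2 kcal/mol apart; this step is itself among the 52 steps counted.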